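`Cc1cccc(-[n:6]2[n:3][c:8](C)[o:9][c:4]2=O)c1`

Take nothing on trust and begin with what is drawn. A phenyl ring with a methyl group in its meta position sits on N6, and a second methyl group sits on C8. N3 lies between N6 and C8, and O9 lies between C8 and C4. C4 carries the carbonyl oxygen and closes back to N6. The ring is five-membered. The reaction is `Cc1cccc(-[n:6]2[n:3][c:8](C)[o:9][c:4]2=O)c1>>Cc1cccc([N-:6][N+:3]#[C:8]C)c1.O=[C:4]=[O:9]`. The step drawn here, read from left to right, is a loss of carbon dioxide from a 1,3,4-oxadiazol-2(3H)-one to a nitrile imine. Two bonds break, C8-O9 and N6-C4. In the drawn nitrile imine, N6 bears a formal negative charge and N3 a formal positive one, and a triple bond joins N3 to C8.

From these structures the forecaster reasoned that C8-O9 would lengthen first. It reasoned that C8 would slide easily toward a linear geometry once the oxygen let go. The methyl group should ease the positive character there. The forecaster thought that N6-C4 would be held firmer by the nitrogen lone pair reaching into the carbonyl and by conjugation with the aryl ring, so it should follow. The forecaster concluded that the path would pass through a single transition state with no intermediate. The forecaster judged the nitrile imine to be a high-energy dipole, and it reasoned that the step should be uphill in electronic energy. Such a step should have a late transition state. The forecaster guessed a figure for the barrier from the cost of breaking this ring even with carbon dioxide as the leaving fragment.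

Now for the computed path, taken on its own terms. The level is B3LYP-D3(BJ)/def2-SVP in the gas phase and the energies are given in electronic energy, unless something else is named; a barrier is counted from the minimum at the reactant end of the path. The bond orders are of Wiberg's kind, in the IAO basis and the charges are IAO charges.

How far apart do C8 and O9 stand on the way up, and N6 and C4? At 23% of the stretch of the path in which the bonds change the electronic energy at B3LYP-D3(BJ)/def2-SVP in the gas phase is 36.6 kcal/mol above the minimum at the reactant end of the path, with C8-O9 at 1.84 Å (bond order 0.64), N6-C4 at 1.51 Å (0.91).

Where does the transition state stand? The transition state comes at 55% of the stretch of the path in which the bonds change. As to its position, the blind forecast that the transition state would be late holds: the two breaking bonds have made 70% of their change in bond order at the transition state, on average: by that measure (under 40% early, over 60% late) it is late; where it lies on the way, in per cent of the stretch, is another measure.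

How high is this saddle point? The calculation finds a 59.9 kcal/mol barrier in electronic energy above the minimum at the reactant end of the path at ωB97M-V/def2-TZVP//B3LYP-D3(BJ)/def2-SVP in the gas phase. Beside it stands a 54.3 kcal/mol barrier in electronic energy above the minimum at the reactant end of the path at B3LYP-D3(BJ)/def2-SVP in the gas phase. The blind forecast of 38.0 kcal/mol for the barrier in electronic energy above the minimum at the reactant end of the path at B3LYP-D3(BJ)/def2-SVP in the gas phase lies 16.3 kcal/mol under the calculated value.

Does C8-O9 change in step with N6-C4, or does one of them run ahead? C8-O9 reaches half of its change at 30% of the stretch of the path in which the bonds change, while N6-C4 reaches half of its change at 51% of that stretch. The blind forecast that C8-O9 would change before N6-C4 along the path has the numbers leaning its way: they put C8-O9 ahead, though not by enough on every measure for a firm call.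

What remains between C8 and O9, and between N6 and C4, further along? At 96% of the stretch of the path in which the bonds change the electronic energy at B3LYP-D3(BJ)/def2-SVP in the gas phase is 46.2 kcal/mol above the minimum at the reactant end of the path, with C8-O9 at 2.73 Å (bond order 0.01), N6-C4 at 2.23 Å (0.14).

The point at 96% of that stretch is not the path's end: its energy stands 7.8 kcal/mol above the minimum at the product end of the path. The step comes with a reaction energy of 38.4 kcal/mol in electronic energy between the minima at the two ends of the path at B3LYP-D3(BJ)/def2-SVP in the gas phase.

And how many stages does the whole path have? The blind forecast that the path would run in one stage holds: the path has a single stage.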